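Question: from the drawn structures alone, how high is the barrier of `C[CH:1]=O.O[CH:2]=[CH2:7]>>C[C:1](=O)[CH2:7][CH2:2]O`, how long are C1-C7 and C1-H1 at the saddle point, and where does that saddle point stand between the two sides?

The forecaster could see the two reactants, `C[CH:1]=O` and `O[CH:2]=[CH2:7]`, the product `C[C:1](=O)[CH2:7][CH2:2]O`, and the list of bonds that change. It could see no energy, no length and no bond order from the calculation. The drawn structures say this much. C1 is the carbonyl carbon of the first reactant and carries a methyl group and H1. C2 carries the hydroxyl group of the second reactant, and C7 is the methylene end of its double bond. C1-C7 forms, H1-C2 forms, C1-H1 breaks, and C2-C7 drops to a single bond. The four reacting atoms C1, H1, C2 and C7 make up a ring of four atoms at the transition state.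

The forecaster reasoned that rearranging four atoms at once in so small a ring should cost a lot of energy. It thought that the substituents would soften this cost. The forecaster pictured C7 as a nucleophile attacking the carbonyl carbon C1. It reasoned that C2 would then take on cationic character, which the lone pair of the hydroxyl oxygen should stabilise. H1 was expected to go to C2 with the character of a hydride. From this polarisation the forecaster concluded that the barrier should come out below that of an unactivated addition of the same kind. The forecaster judged the step to be energy-releasing, and it reasoned that the geometry of the ring would nevertheless keep the transition state central. The forecaster therefore expected C1-C7 to be partly made and C1-H1 to be stretched but not broken.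

Now the calculation. The geometry of the saddle point has H1-C2 at 1.73 Å and C1-C7 at 1.70 Å and C1-H1 at 1.24 Å at the transition state. For what follows, the bond orders are of Wiberg's kind, in the IAO basis and the charges are IAO charges, at B3LYP-D3(BJ)/def2-SVP on the data set's geometries. The two forming bonds come out as C1-C7 with a bond order of 0.71 at the transition state and H1-C2 with a bond order of 0.21. The breaking bond appears as C1-H1 with a bond order of 0.63, and the former double bond as C2-C7 with a bond order of 1.15. On how far the carbon-carbon bond has come: C1-C7 has made 73% of its change in bond order. For the two bonds to hydrogen, H1-C2 has made 22% of its change in bond order, and C1-H1 has made 30% of its change in bond order. Over all three, on average the three forming and breaking bonds stand at 42% of their change in bond order. The charges of the ring atoms include C7 with a charge of -0.34 e and C2 with a charge of 0.18 e, and the calculation further gives C1 with a charge of 0.26 e and H1 with a charge of 0.03 e.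

For the energies, barriers are counted from the separate reactants, each as the data set optimised it on its own; unless something else is named they are given in electronic energy, in the gas phase, at B3LYP-D3/TZVP. The energies are the RGD1 data set's own, at B3LYP-D3/TZVP; the set assigned the saddle point to this reaction with a trained classifier and reports no path followed from it at a DFT level; bond orders and charges are ours, at B3LYP-D3(BJ)/def2-SVP on the data set's geometries. The calculation gives a barrier of 46.9 kcal/mol in electronic energy at B3LYP-D3/TZVP in the gas phase (above the separate reactants, each as the data set optimised it on its own). Between the two sides it gives a -27.6 kcal/mol reaction energy in electronic energy at B3LYP-D3/TZVP in the gas phase (between the molecules of the two sides, each as the data set optimised it on its own). For the way back it gives a 74.5 kcal/mol reverse barrier in electronic energy at B3LYP-D3/TZVP in the gas phase (above the product as the data set optimised it on its own).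

The verdicts, item by item. On the barrier: the blind forecast of 45.0 kcal/mol for the barrier in electronic energy at B3LYP-D3/TZVP in the gas phase (above the separate reactants, each as the data set optimised it on its own) lies 1.9 kcal/mol under the calculated value and counts as a hit. On the place of the saddle point: the blind forecast that the transition state would be central holds: this is a central transition state. On the new carbon-carbon bond: the blind forecast of 2.15 Å for C1-C7 at the transition state is 0.45 Å longer than the calculated value. On the bond from C1 to hydrogen: the forecast of 1.35 Å for C1-H1 is 0.11 Å longer than the calculated value and counts as a hit.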